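The drawn structures set the case: `O=C(C(C)C)N(c1nc(C)co1)[CH:6](C)C.[N:9]1([O:8])C(c2c(C1=O)cccc2)=O>>n1c(coc1N([C:6](C)C)C(=O)C(C)C)C.[N:9]1(C(c2ccccc2C1=O)=O)[OH:8]`. The amide nitrogen of the substrate bears an acyl group and a five-membered ring holding one oxygen and one nitrogen. Its third substituent is an isopropyl group, whose methine carbon C6 carries H6. In the phthalimide oxyl the radical centre O8 is bonded to N9 of the imide. On the product side the former H6 is bonded to O8, and C6 is the radical carbon. The C6-H6 bond breaks and the H6-O8 bond forms. In kind, the step is a hydrogen atom transfer to the phthalimide N-oxyl radical.

The forecaster saw the drawings, the changing bonds, the method and what was asked, but no number. The forecaster reasoned that the new H6-O8 bond would be weak for its kind, because the oxyl radical would be stabilised and the imide electron-poor, but the second reason is mistaken: the electron-poor imide makes this bond stronger than in an ordinary hydroxylamine. It reasoned that two alkyl groups and the adjacent nitrogen lone pair would weaken the C6-H6 bond, but that the lone pair would be shared with the carbonyl group and the ring. The forecaster judged the oxyl radical to be electrophilic and expected polar character at the saddle point to favour a donor-substituted carbon. It argued that the donor ability of this nitrogen would be diminished. The forecaster expected the surroundings of C6 to hinder approach of the large, flat imide radical. From all this the forecaster inferred a barrier for a radical attacking an activated tertiary position. The forecaster pictured the transition state as central to slightly late, because it expected the step to be close to thermoneutral or mildly uphill. It expected the C6-H6 bond to be stretched at the transition state. It expected the forming H6-O8 bond to be the shorter of the two, because it reasoned that bonds between oxygen and hydrogen were intrinsically shorter.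

Both energies and geometries were produced by a neural network potential, OrbMol v2. The potential approximates ωB97M-V/def2-TZVPD. Electronic energies were corrected by a small network taught on related steps at the potential's target DFT level. The zero is the complex of the two partners, with gas-phase electronic energy. The step has a 25.0 kcal/mol barrier, and the blind guess of 14.0 kcal/mol for the barrier proved 11.0 kcal/mol too low. For the energy balance of the step, the calculation yields an energy change of 13.3 kcal/mol between the two end minima, with the products together as one complex. At this level and from this zero, the step is more uphill than the forecaster expected. The start is one located arrangement of the partners, in one conformer, which need not be the lowest.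

The geometries come next. The neighbouring N9-O8 bond shows N9-O8 measuring 1.25 Å at the start of the path, an N9-O8 distance of 1.33 Å at the saddle point and an N9-O8 distance of 1.36 Å at the path's end. The bond that breaks shows C6-H6 measuring 1.09 Å at the reactant end and a C6-H6 distance of 1.30 Å at the saddle point. The guess of 1.29 Å for C6-H6 was 0.01 Å too short. On the oxygen side, the optimised structures have H6-O8 measuring 0.98 Å at the end of the path and an H6-O8 distance of 1.25 Å at the saddle. The guess of 1.21 Å for H6-O8 was 0.04 Å too short. The electronic energies include no zero-point energy, and a hydrogen moves in this step.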